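`CC(=O)[C:5]#[N+:3][O-:9].CC[C:4]#[C:1]C(=O)OC`

Two bonds have to be made here: C5-C1 forms and O9-C4 forms. Nothing is broken outright as the structures are drawn. The partners are `CC(=O)[C:5]#[N+:3][O-:9]`, in which C5 carries an acetyl group and is triply bonded to N3, with O9 as the negatively charged end, and `CC[C:4]#[C:1]C(=O)OC`, an alkyne in which C4 bears the ethyl group and C1 bears the methyl ester group. The product is `CC[c:4]1[o:9][n:3][c:5](C(C)=O)[c:1]1C(=O)OC`, a ring of five atoms in which O9 sits between N3 and C4, and C1 sits between C4 and C5. At the transition state the reacting atoms likewise form a ring of five atoms.

A drawing of this kind settles which atoms become neighbours and nothing else. What has to be known beyond that? Where do the atoms of the two forming bonds stand at the reactant end of the path? How high is the barrier, and where on the path does the transition state lie? Do the two new bonds change side by side, or one after the other? And what do both look like at the product end?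

Before any number can be trusted, its meaning has to be fixed. On the energies: unless something else is named, an energy here is an electronic energy at B3LYP-D3(BJ)/def2-SVP in the gas phase, and a barrier is counted from the complex of the two partners. On the electronic measures: the charges are IAO charges and the bond orders are of Wiberg's kind, in the IAO basis.

Start at the reactant end and look at the two gaps that must close, one between the carbon atoms and one between oxygen and carbon. 1% into the stretch of the path in which the bonds change, the electronic energy at B3LYP-D3(BJ)/def2-SVP in the gas phase stands at 12.6 kcal/mol above the complex of the two partners; C5-C1 is 2.53 Å long (bond order 0.07), O9-C4 is 2.59 Å long (0.06).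

The next thing to know is the top of the climb. For it the calculation finds a 15.8 kcal/mol barrier in electronic energy above the complex of the two partners at B3LYP-D3(BJ)/def2-SVP in the gas phase. A sceptic asks whether that figure depends on the method, and a second treatment on the same geometry gives a 17.3 kcal/mol barrier in electronic energy above the complex of the two partners at ωB97M-V/def2-TZVP//B3LYP-D3(BJ)/def2-SVP in the gas phase. As to the location of that top, the transition state lies at 21% of the stretch of the path in which the bonds change.

Now the question of sequence, which the drawn arrows leave open. As for the two new bonds, along the path O9-C4 lags behind C5-C1. How is that judged? By the midpoint of each bond's own change: C5-C1 reaches half of its change at 43% of the stretch of the path in which the bonds change, and O9-C4 reaches half of its change at 60% of that stretch.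

What remains is the product end, where the thing to inspect is again the same pair of contacts, now as members of the ring, along with the energy at that place. 99% into the stretch of the path in which the bonds change, the electronic energy at B3LYP-D3(BJ)/def2-SVP in the gas phase stands at 57.4 kcal/mol below the complex of the two partners; C5-C1 is 1.47 Å long (bond order 1.17), O9-C4 is 1.42 Å long (1.07).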